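`C[C:5](=O)[O:1]/[CH:9]=[CH:2]\[C:8](c1ccccc1F)=[O:6]>>C[C:5](=O)[O:6]/[C:8](c1ccccc1F)=[CH:2]\[CH:9]=[O:1]`

`C[C:5](=O)[O:1]/[CH:9]=[CH:2]\[C:8](c1ccccn1)=[O:6]>>C[C:5](=O)[O:6]/[C:8](c1ccccn1)=[CH:2]\[CH:9]=[O:1]`

As drawn, from left to right, either reaction is a 1,5-shift of an acyl group between the two oxygens of an enol ester of a 1,3-dicarbonyl compound.

The single change between the two structures is the aryl group on C8. The 2-fluorophenyl member carries a benzene ring with a fluorine atom on the ring carbon ortho to the point of attachment, and the 2-pyridyl member carries a pyridine ring whose nitrogen is bound directly to the ring carbon attached to C8. The rest of each molecule is the same. An acetyl group, with its carbonyl carbon C5, is bound to O1; O1 stands on the alkene carbon C9; C9 is double bonded to C2; and C2 is bound to the ketone carbon C8, which bears the carbonyl oxygen O6. In both reactions the bond O6-C5 forms and the bond O1-C5 breaks, which places the acetyl group on O6. As drawn, C2-C9 drops to a single bond and C8-C2 rises to a double bond, while O6-C8 drops to a single bond and C9-O1 rises to a double bond. The changed group therefore stands on C8, a carbon with no sigma bond made or broken, and next to O6, the atom that gains the acetyl group. Each product is again an enol ester, with the aryl group on the enol carbon C8 and an aldehyde at C9.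

The geometries come from B3LYP-D3(BJ)/def2-SVP for both kinds of energy, the harmonic frequencies from the same level; the two barriers have one kind of zero: the reactant at its lowest located minimum; gaps of 1.0 kcal/mol or less are left uncalled; all barriers here come from one level, B3LYP-D3(BJ)/def2-SVP, in the gas phase; the free energies are for 298.15 K, each molecule taken as an ideal gas at 1 atm.

For the 2-fluorophenyl member the barrier in electronic energy is 13.6 kcal/mol, for the 2-pyridyl member it is 14.4 kcal/mol; the gap, 0.8 kcal/mol, is too close to call.

In free energy the barrier is 14.6 kcal/mol for the 2-fluorophenyl member and 15.8 kcal/mol for the 2-pyridyl member, a gap of 1.2 kcal/mol with the 2-fluorophenyl member as the lower.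

From electronic energy to free energy the 2-fluorophenyl member's barrier moves by +1.0 kcal/mol and the 2-pyridyl member's by +1.4 kcal/mol; with its sign, as the 2-pyridyl member's barrier less the 2-fluorophenyl member's, the gap reads +0.8 kcal/mol and then +1.2 kcal/mol: a move of 0.4 kcal/mol.

Over 311 counted pairs, made of 235 reactions of this class, barriers move by 0.6 kcal/mol in the median, gaps by 0.4 kcal/mol, each taken without its sign; in eight of ten pairs the gap moves by 0.7 kcal/mol at most; among the 175 pairs with a called gap in electronic energy the order is the same in free energy for 148, the other way round for none and too close to call for 27; the count holds this pair too.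

As for a further pair of this class, the gap in free energy is estimated as the gap in electronic energy, plus or minus 0.7 kcal/mol in eight cases of ten; against a gap's 0.4 kcal/mol, a barrier's own median move is 0.6 kcal/mol: more, but not twice as much; what is counted is how the change of the kind of energy carries through a pair, not the error of the harmonic treatment.

With 0.4 kcal/mol, the move of this pair's gap lies within the 0.7 kcal/mol that eight of ten keep; the order of the two is too close to call in electronic energy and called in free energy, with the 2-fluorophenyl member the lower.

How often such an estimate holds was counted on some computed cases of the class; for further cases it may hold less often.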